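`CC1(C)C[CH2:8][C:7]1=O.C=[CH2:6]`

Start with what you can read off the drawing. The ketone is a ring of four carbons. Its carbonyl carbon C7 has a carbon bearing two methyl groups on one side and the methylene carbon C8 on the other: `CC1(C)C[CH2:8][C:7]1=O`. The partner is ethylene, where C6 carries H6 and a double bond to the other carbon: `C=[CH2:6]`. Now the whole reaction: `CC1(C)C[CH2:8][C:7]1=O.C=[CH2:6]>>C=[CH:6][CH2:8]CC(C)(C)[CH:7]=O`. So four bonds change: C8-C7 breaks, C6-H6 breaks, C7-H6 forms and C8-C6 forms. On the right you see an open chain, in which C7 carries the former H6 as an aldehyde carbon and C8 is joined to C6, which keeps its double bond. The reacting atoms C6, C7, C8 and H6 form a ring of four atoms at the transition state.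

What should you expect from these structures alone? The forecaster reasoned that this exchange across four centers would be a forbidden process with poor overlap, and that it should be costly. The forecaster expected C8-C7 to stretch most willingly because it sits in the small ring beside a carbonyl carbon. The forecaster thought that C8-C7 would change before C6-H6. It reasoned that the strong vinylic C6-H6 bond would keep the hydrogen transfer expensive and would push the transition state late. The forecaster concluded that the path would run in two distinct stages. The forecaster judged that the opening of the ring would pay for part of the forbidden exchange, and that this balance would fix the height of the barrier.

Now for the ground rules of the numbers. What follows is electronic energy at B3LYP-D3(BJ)/def2-SVP in the gas phase wherever nothing else is named, with each barrier counted from the complex of the two partners. Bond orders are Wiberg bond orders in the IAO basis and charges are IAO charges.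

Take C8-C7 and C6-H6 on the way up: at 26% of the stretch of the path in which the bonds change the electronic energy at B3LYP-D3(BJ)/def2-SVP in the gas phase is 62.6 kcal/mol above the complex of the two partners, with C7-H6 at 1.75 Å (bond order 0.07), C8-C6 at 2.37 Å (0.07), C6-H6 at 1.12 Å (0.86), C8-C7 at 1.97 Å (0.68). Where does the transition state lie? The transition state comes at 55% of the stretch of the path in which the bonds change. Compare C7-H6, C8-C6, C6-H6 and C8-C7 at that point: at 55% of the stretch of the path in which the bonds change the electronic energy at B3LYP-D3(BJ)/def2-SVP in the gas phase is 91.4 kcal/mol above the complex of the two partners, with C7-H6 at 1.39 Å (bond order 0.33), C8-C6 at 2.16 Å (0.36), C6-H6 at 1.24 Å (0.54), C8-C7 at 2.19 Å (0.31). For the place of this saddle point on the way, the blind forecast that the transition state would be late does not hold: the four forming and breaking bonds have made 46% of their change in bond order at the transition state, on average: by that measure (under 40% early, over 60% late) it is central; where it lies on the way, in per cent of the stretch, is another measure.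

Do the bonds change together or one after the other? Along the path C8-C7 changes before C8-C6. C8-C7 reaches half of its change at 44% of the stretch of the path in which the bonds change, and C8-C6 reaches half of its change at 61% of that stretch. The blind forecast that C8-C7 would change before C6-H6 along the path has the numbers leaning in its favor: they put C8-C7 ahead, though not by enough on every measure for a firm call. The shape of the path: the forecast that the path would run in two stages does not hold: the path runs in one stage.

How high is the climb? The calculation gives a 97.6 kcal/mol barrier in electronic energy above the complex of the two partners at ωB97M-V/def2-TZVP//B3LYP-D3(BJ)/def2-SVP in the gas phase, beside a 91.4 kcal/mol barrier in electronic energy above the complex of the two partners at B3LYP-D3(BJ)/def2-SVP in the gas phase. The blind forecast of 78.0 kcal/mol for the barrier in electronic energy above the complex of the two partners at B3LYP-D3(BJ)/def2-SVP in the gas phase lies 13.4 kcal/mol under the calculated value.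

Finally, the point at 55% of the stretch of the path in which the bonds change is not the path's end: its energy stands 109.8 kcal/mol above the minimum at the product end of the path. The step closes with a reaction energy of -18.4 kcal/mol in electronic energy between the minima at the two ends of the path at B3LYP-D3(BJ)/def2-SVP in the gas phase.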